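Exam question: follow the step `N#CC[C@H]1C[C@H:3]2[CH:9]=[CH:7][C@@H:8]1[N:2]=[N:6]2>>N#CC[C@H]1C[CH:3]=[CH:9][CH:7]=[CH:8]1.[N:6]#[N:2]` along its path from the reactant end to the product end, and state which bonds change, where the transition state lies and how high the barrier is.

The reactant end holds `N#CC[C@H]1C[C@H:3]2[CH:9]=[CH:7][C@@H:8]1[N:2]=[N:6]2`. Three bridges of two atoms each run between the bridgeheads C3 and C8. One bridge is the nitrogen pair N2 and N6, joined by a double bond. The second is the carbon pair C9 and C7, also joined by a double bond. The third is a pair of saturated ring carbons: a methylene on C3 and, on C8, the carbon that carries the cyanomethyl group. Any two of the bridges make up a six-membered ring.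

Comparing the two sides of the drawing, two bonds break, C3-N6 and N2-C8. N2 and N6 leave as `[N:6]#[N:2]`, and N6-N2 rises to a triple bond. What remains is `N#CC[C@@H]1[CH:8]=[CH:7][CH:9]=[CH:3]C1`, a six-membered ring of carbon atoms. In it C3-C9 rises to a double bond, C8-C7 rises to a double bond, and C7-C9 drops to a single bond. The cyano group keeps its drawn bonds on both sides.

The step drawn here, read from left to right, is a retro-Diels-Alder loss of dinitrogen from the bridged adduct of an azine and an alkene or allene.

By bond order is meant the Wiberg bond order in the IAO basis. The level is B3LYP-D3(BJ)/def2-SVP in the gas phase, the energies are given in electronic energy and a barrier is counted from the minimum at the reactant end of the path, unless something else is named.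

Where along the path does the transition state lie? The transition state comes at 25% of the stretch of the path in which the bonds change. The bonds to look at there are C3-N6 and N2-C8: at 25% of the stretch of the path in which the bonds change, the electronic energy at B3LYP-D3(BJ)/def2-SVP in the gas phase is 6.3 kcal/mol above the minimum at the reactant end of the path, with C3-N6 at 1.81 Å (bond order 0.59), N2-C8 at 1.82 Å (0.59). For the climb to this saddle point the calculation gives a barrier that comes to 6.3 kcal/mol in electronic energy above the minimum at the reactant end of the path at B3LYP-D3(BJ)/def2-SVP in the gas phase. Right beside it stands a barrier that comes to 9.7 kcal/mol in electronic energy above the minimum at the reactant end of the path at ωB97M-V/def2-TZVP//B3LYP-D3(BJ)/def2-SVP in the gas phase.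

How far along are the two breaking bonds at the transition state? The two breaking bonds have made 36% of their change in bond order at the transition state, on average: by that measure (under 40% early, over 60% late) it is early; where it lies on the way, in per cent of the stretch, is another measure. N2-C8 and C3-N6 are about equally far along at the transition state.

Do C3-N6 and N2-C8 change one after the other, or together? Along the path C3-N6 and N2-C8 change together. C3-N6 is half changed at 34% of the stretch of the path in which the bonds change, and N2-C8 is half changed at 34% of that stretch. The path has a single stage.

Then the bonds to look at are again C3-N6 and N2-C8, now on the far side of the saddle point: at 99% of the stretch of the path in which the bonds change, the electronic energy at B3LYP-D3(BJ)/def2-SVP in the gas phase is 25.3 kcal/mol below the minimum at the reactant end of the path, with C3-N6 at 2.56 Å (bond order 0.05), N2-C8 at 2.50 Å (0.05).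

The path goes on beyond the point at 99% of that stretch: the energy there is still 13.0 kcal/mol above the minimum at the product end of the path. The step has a reaction energy of -38.3 kcal/mol in electronic energy between the minima at the two ends of the path at B3LYP-D3(BJ)/def2-SVP in the gas phase.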